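`c1ccc([C:1]2([C:7](=[O:2])[N-:9][Cl:5])CC2)cc1`

We have to make C1-N9 and to break C1-C7 and N9-Cl5, and the whole job is written out in `c1ccc([C:1]2([C:7](=[O:2])[N-:9][Cl:5])CC2)cc1>>c1ccc([C:1]2([N:9]=[C:7]=[O:2])CC2)cc1.[Cl-:5]`. Let us read the left side slowly. It holds a three-membered carbon ring. One ring carbon bears a phenyl group, and that carbon is C1. C1 also bears C7, the carbonyl carbon, with O2 as its oxygen. C7 is joined to N9, and N9 carries Cl5. On the right, N9 stands on C1, and C7 sits between N9 and O2 with a double bond to each. The phenyl group and the ring stay on C1 on both sides of the arrow. So C1 trades its bond to C7 for a bond to N9, and N9 gives up Cl5. C7-N9 rises to a double bond. The formal negative charge stands on N9 on the left and on Cl5 on the right.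

As drawn, from left to right, this step is a Hofmann rearrangement of an N-haloamide anion to an isocyanate and a halide ion.

What the arrow leaves open is the timing of these changes and the height of the climb. To follow the path we fix our terms: energies are given in electronic energy at B3LYP-D3(BJ)/ma-def2-SVP (with p functions on hydrogen) in a conductor-like polarizable continuum model of water and a barrier is counted from the minimum at the reactant end of the path, unless something else is named; the geometries were optimised in that medium too. Charges are IAO charges and bond orders are Wiberg bond orders in the IAO basis.

We keep our eyes on C1, N9 and Cl5 as we walk along the path: the point at 25% of the stretch of the path in which the bonds change has an electronic energy at B3LYP-D3(BJ)/ma-def2-SVP (with p functions on hydrogen) in a conductor-like polarizable continuum model of water of 11.6 kcal/mol above the minimum at the reactant end of the path, with 2.14 Å for C1-N9 (bond order 0.17), 1.62 Å for C1-C7 (0.72), 2.31 Å for N9-Cl5 (0.50).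

Where on this path does the transition state lie? The transition state lies at 33% of the stretch of the path in which the bonds change. How high is the climb to it? The calculation puts that climb at a 12.7 kcal/mol barrier at B3LYP-D3(BJ)/ma-def2-SVP (with p functions on hydrogen) in a conductor-like polarizable continuum model of water, in electronic energy, above the minimum at the reactant end of the path. Right beside it we set a 20.3 kcal/mol barrier at ωB97M-V/def2-TZVP//B3LYP-D3(BJ)/ma-def2-SVP (with p functions on hydrogen) in a conductor-like polarizable continuum model of water, in electronic energy, above the minimum at the reactant end of the path. How far have the bond changes come at that point? Judged by how far the bond changes have come at the transition state, 41% on average (under 40% early, over 60% late), the transition state is central; the per cent of the stretch says where it lies on the way, which is another measure.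

Now the sequence at N9, where one bond is lost and one is made. Do the bonds change together or one after the other? Along the path N9-Cl5 changes before C1-N9, and along the path C1-C7 lags behind N9-Cl5. Bond by bond, N9-Cl5 is half changed at 27% of the stretch of the path in which the bonds change, C1-C7 is half changed at 44% of that stretch and C1-N9 is half changed at 50% of that stretch. Along the path the bonds change in one stage.

We go on to C1 once more, and to N9 and C7 around it, with Cl5 in view: the point at 74% of the stretch of the path in which the bonds change has an electronic energy at B3LYP-D3(BJ)/ma-def2-SVP (with p functions on hydrogen) in a conductor-like polarizable continuum model of water of 17.5 kcal/mol below the minimum at the reactant end of the path, with 1.59 Å for C1-N9 (bond order 0.78), 2.00 Å for C1-C7 (0.12), 2.91 Å for N9-Cl5 (0.01).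

The point at 74% of that stretch is not the path's end: its energy stands 27.8 kcal/mol above the minimum at the product end of the path. Across the whole step the calculation gives a -45.3 kcal/mol reaction energy at B3LYP-D3(BJ)/ma-def2-SVP (with p functions on hydrogen) in a conductor-like polarizable continuum model of water, in electronic energy, between the minima at the two ends of the path. On the same geometries the more reliable ωB97M-V/def2-TZVP gives this step a reaction energy of -37.9 kcal/mol.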